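Let us start with what is drawn. The nucleophile `CC[O-:2]` carries its formal negative charge on O2, which sits on an ethyl group. The substrate `[Br:8][CH2:9]C1CC1` has a methylene carbon, C9, bonded to Br8, to two hydrogens and to a cyclopropyl ring of three carbons. O2-C9 forms and C9-Br8 breaks, and we end with the ether `CCOCC1CC1` and free `[Br-]`.

Now, what would one expect from these drawings alone? The forecaster reasoned that O2 would approach C9 from the side opposite Br8, with the charge expected to pass from oxygen to bromine in one passage. The forecaster argued that a primary carbon should leave this approach open, and that the small ring next to it might ease the passage slightly. It reasoned that the anion would keep much of its reactivity in a polar aprotic continuum, and it still expected a barrier in the low-to-middle range for such a displacement. For the energy balance, the forecaster thought that a stronger bond to oxygen should replace the bond to bromine, and that the charge would be better accommodated on the large halide. The forecaster assumed that the medium would take away part of the release, which it still expected to be strongly downhill.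

Before any number goes on the board, we fix our convention: unless something else is named, an energy here is an electronic energy at ωB97M-V/def2-TZVP on geometries from B3LYP-D3(BJ)/ma-def2-SVP (with p functions on hydrogen) in a conductor-like polarizable continuum model of acetonitrile, and a barrier is counted from the separated molecules; the geometries were optimised in that medium too. For this saddle point the calculation gives a 5.2 kcal/mol barrier in electronic energy above the separated molecules at ωB97M-V/def2-TZVP//B3LYP-D3(BJ)/ma-def2-SVP (with p functions on hydrogen) in a conductor-like polarizable continuum model of acetonitrile. On the height of that climb, the blind forecast of 16.0 kcal/mol for the barrier in electronic energy above the separated molecules at ωB97M-V/def2-TZVP//B3LYP-D3(BJ)/ma-def2-SVP (with p functions on hydrogen) in a conductor-like polarizable continuum model of acetonitrile was 10.8 kcal/mol too high. Across the whole step we have a reaction energy of -54.5 kcal/mol in electronic energy between the separate, relaxed molecules of the two sides at ωB97M-V/def2-TZVP//B3LYP-D3(BJ)/ma-def2-SVP (with p functions on hydrogen) in a conductor-like polarizable continuum model of acetonitrile. The blind forecast of -27.0 kcal/mol for the reaction energy in electronic energy between the separate, relaxed molecules of the two sides at ωB97M-V/def2-TZVP//B3LYP-D3(BJ)/ma-def2-SVP (with p functions on hydrogen) in a conductor-like polarizable continuum model of acetonitrile was 27.5 kcal/mol too high.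

The same saddle point can be quoted in other kinds of energy, so we walk through them. With vibrations at their ground level, going from electronic energy to electronic energy with zero-point energy at B3LYP-D3(BJ)/ma-def2-SVP (with p functions on hydrogen) in a conductor-like polarizable continuum model of acetonitrile moves the barrier, counted from the separated molecules, by 0.1 kcal/mol, which counts as about the same. Next, going from electronic energy to enthalpy at B3LYP-D3(BJ)/ma-def2-SVP (with p functions on hydrogen) in a conductor-like polarizable continuum model of acetonitrile moves the barrier, counted from the separated molecules, by 0.4 kcal/mol, which counts as about the same. The free energy is another matter: going from electronic energy to free energy (harmonic, 1 atm) at B3LYP-D3(BJ)/ma-def2-SVP (with p functions on hydrogen) in a conductor-like polarizable continuum model of acetonitrile raises the barrier, counted from the separated molecules, by 10.0 kcal/mol. With the low modes treated after Grimme we write down a 16.5 kcal/mol barrier in free energy (low modes after Grimme, 1 atm) above the separated molecules at ωB97M-V/def2-TZVP//B3LYP-D3(BJ)/ma-def2-SVP (with p functions on hydrogen) in a conductor-like polarizable continuum model of acetonitrile. The standard state of a free energy is the reference concentration or pressure at which every species is counted, and for dissolved species a molar concentration is the usual choice. On that molar basis the board shows a 14.6 kcal/mol barrier in free energy (low modes after Grimme, 1 M) above the separated molecules at ωB97M-V/def2-TZVP//B3LYP-D3(BJ)/ma-def2-SVP (with p functions on hydrogen) in a conductor-like polarizable continuum model of acetonitrile.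

Then the level of theory: on the geometries optimised at B3LYP-D3(BJ)/ma-def2-SVP (with p functions on hydrogen), the saddle point's and those of the minima on both sides, the barrier in electronic energy above the separated molecules in a conductor-like polarizable continuum model of acetonitrile comes to 4.3 kcal/mol at B3LYP-D3(BJ)/ma-def2-SVP (with p functions on hydrogen), 1.9 kcal/mol at B3LYP-D3(BJ)/def2-TZVP, 5.4 kcal/mol at M06-2X/def2-TZVP and 5.2 kcal/mol at ωB97M-V/def2-TZVP. Finally the medium: going from the gas phase to a conductor-like polarizable continuum model of dichloromethane at B3LYP-D3(BJ)/ma-def2-SVP (with p functions on hydrogen), both on the geometries optimised in a conductor-like polarizable continuum model of acetonitrile, in electronic energy, raises the barrier, counted from the separated molecules, by 17.9 kcal/mol. For our own medium, going from the gas phase to a conductor-like polarizable continuum model of acetonitrile at B3LYP-D3(BJ)/ma-def2-SVP (with p functions on hydrogen), both on the geometries optimised in a conductor-like polarizable continuum model of acetonitrile, in electronic energy, raises the barrier, counted from the separated molecules, by 19.8 kcal/mol. And for the third continuum, going from the gas phase to a conductor-like polarizable continuum model of water at B3LYP-D3(BJ)/ma-def2-SVP (with p functions on hydrogen), both on the geometries optimised in a conductor-like polarizable continuum model of acetonitrile, in electronic energy, raises the barrier, counted from the separated molecules, by 20.1 kcal/mol.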